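`[Ni:3]([C@@H:6]([CH2:4]c1c(OCCO)ncc(/C=C/c2ccc(cc2)NC)c1)C(=O)OC)(<-[C:1]1N(c2c(C)cccc2C)C=CN1c1c(cccc1C)C)[Cl:2]`

How high is the barrier when H4 passes from C4 to Ni3 in this nickel complex?

`[Ni:3]([C@@H:6]([CH2:4]c1c(OCCO)ncc(/C=C/c2ccc(cc2)NC)c1)C(=O)OC)(<-[C:1]1N(c2c(C)cccc2C)C=CN1c1c(cccc1C)C)[Cl:2]>>[NiH:3]<-1([Cl:2])(<-[CH:6](=[CH:4]1c1c(OCCO)ncc(/C=C/c2ccc(NC)cc2)c1)C(OC)=O)<-[C:1]1N(c2c(C)cccc2C)C=CN1c1c(C)cccc1C`

As drawn, the step is a beta-hydride elimination at nickel. As drawn, Ni3-H4 forms while C4-H4 breaks; C4 joins Ni3 as part of the bound alkene. Behind the energies and geometries stands the neural network potential OrbMol v2. The ligands on Ni3 at the start include a dixylyl imidazolylidene carbene and chloride. The alkyl chain on nickel runs Ni3-C6-C4, with H4 on C4. C6 carries a methyl ester, and C4 carries a pyridine ring whose substituents are a hydroxyethoxy group and a styryl arm ending in a benzene ring with a methylamino group. At the start H4 and C4 are held by Ni3 in an agostic contact that is not drawn. On Ni3, C6 lies opposite C1 at the start and the former H4 opposite Cl2 at the end, and no rearranged form was examined. The bound alkene ends with its two groups on opposite sides of the double bond. The complex was taken as a singlet throughout.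

The forecaster was given the structures, the type of step, the method and a remark on the start, but no number. The forecaster judged the start primed: nothing had to rotate and no site had to open, leaving only a short slide of H4 onto the metal, and that argued for a small barrier. It reasoned that the ester on C6 gave the nickel-carbon bond an enolate-like stabilisation, which pushed the barrier up somewhat, while the strongly donating carbene C1 weakened Ni3-C6 and partly offset that gain. It judged that the chloride left the metal less hungry for the C4-H4 electrons, though only modestly. On the product side, the forecaster noted that the new alkene was conjugated with the pyridyl ring and the ester and accepted back-donation well, yet it judged the trade of a carbon-hydrogen bond for a weak nickel-hydrogen bond and a side-on hold still mildly uphill. It also expected the xylyl arms to crowd the product a little. From all this the forecaster expected a late saddle, with the hydride bond already almost formed there.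

What does the calculation find along the Ni3-H4 contact? Ni3-H4 passes from 1.62 Å in the first minimum to 1.44 Å at the saddle and to 1.43 Å in the second minimum. On Ni3-H4 at the saddle the forecaster gave 1.48 Å, which is 0.04 Å too long. In the first minimum C4-H4 reads 1.21 Å. In the first minimum Ni3-C4 stands at 2.10 Å. No length is given for C4-H4 in the transition state, where the method is less certain. Ni3-C6 is 1.92 Å in the first minimum and 2.01 Å at the saddle point. C6-C4 moves from 1.48 Å in the first minimum to 1.40 Å in the transition state and to 1.37 Å in the second minimum. Ni3-Cl2 passes from 2.17 Å in the first minimum to 2.23 Å at the transition state and to 2.26 Å in the second minimum. Ni3-C1 goes from 1.93 Å through 1.90 Å at the transition state to 1.87 Å.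

OrbMol v2 approximates ωB97M-V/def2-TZVPD, and a small network taught at this level on like steps corrected its electronic energies. Zero-point energy is missing from the electronic energies, while a hydrogen moves in this step. Energies are gas-phase electronic energy, measured from the first minimum. The step has to pass a 5.1 kcal/mol barrier. The barrier belongs to one initial conformer. The guess for the barrier, 7.0 kcal/mol, came out 1.9 kcal/mol too high. Where does the end of the step lie? The end lies 3.7 kcal/mol above the start. The guess for the end minus the start, 4.0 kcal/mol, was 0.3 kcal/mol too high. One barrier of the step, forward or back, is near the error of the method. The reverse barrier stays below one kcal/mol once zero-point energy is added. This is a single step of the cycle, from a complex taken as formed.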